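Which groups sit on the reacting atoms in `F[C:6]([CH:4]=[C:7]=[O:5])=[O:1].[CH2:10]=[O:2]>>F[C:6]1=[CH:4][C:7](=[O:5])[O:2][CH2:10][O:1]1`? C6 carries the fluorine and the doubly bonded O1, so it is the carbon of an acid fluoride. Its neighbour C4 carries one hydrogen and is doubly bonded to C7, and C7 is doubly bonded to O5: a ketene unit. The partner, formaldehyde `[CH2:10]=[O:2]`, has two hydrogens on C10 and a double bond from C10 to O2.

Which atoms become joined? O1, C6, C4 and C7 form a chain, and formaldehyde supplies C10 and O2. In the product `[O:5]=[C:7]1[CH:4]=[C:6](F)[O:1][CH2:10][O:2]1`, O1 is bonded to C10 and C7 is bonded to O2. Two new bonds form, O1-C10 and C7-O2, and a ring of six atoms closes: O1, C6, C4, C7, O2, C10.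

What becomes of the double bonds? O1-C6 drops to a single bond, and so does C10-O2. C4-C7 also drops to a single bond, while C6-C4 rises to a double bond. The drawn double bond of the ring therefore stands between C6 and C4, in a new place along the chain.

What does each ring atom carry in the product? The fluorine stays on C6, which is now bonded to the ring oxygen O1 and to C4. C4 keeps its hydrogen. C7 holds O5 as a carbonyl oxygen and is bonded to the ring oxygen O2, so it is now an ester carbon. C10 is a methylene group between O1 and O2. The product holds every atom of both reactants.

No structure was relaxed in a solvent: each number there rests on single points at the gas-phase geometries and is set against the gas phase; energies are electronic, at B3LYP-D3(BJ)/def2-SVP, the barrier counted from the complex of the two partners; 0.5 kcal/mol or less counts as about the same.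

The calculation finds a barrier of 5.7 kcal/mol in the gas phase for this addition.

The conductor-like model leaves the barrier unchanged to the tenth of a kcal/mol in acetonitrile and leaves it unchanged to the tenth of a kcal/mol in toluene: both count as about the same as in the gas phase.

SMD lowers the barrier by 1.3 kcal/mol in acetonitrile and lowers it by 1.0 kcal/mol in toluene.

The two continuum models part most for acetonitrile: SMD gives a barrier 1.3 kcal/mol lower than the conductor-like model.

Charges are IAO charges.

The labelled atoms are the fluorine-bearing carbon C6, its neighbour C4, the ketene carbon C7 with its oxygen O5, the acid fluoride oxygen O1, and the formaldehyde atoms C10 and O2; O1-C10 and C7-O2 form, C6-C4 rises to a double bond, and O1-C6, C4-C7 and C10-O2 each drop to a single bond.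

At the transition state the labelled atoms bear about as much charge, signs aside, as at the reactant end of the path.

Of every 100 steps computed alike whose labelled atoms bear about as much charge, signs aside, at the transition state, acetonitrile in the conductor-like model lowers the barrier in 48, leaves it about the same in 35 and raises it in 17: this step is one of the 35 with about the same barrier; in SMD acetonitrile lowers this step's barrier.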